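`CC(=O)[N-:2]/[N+:7](C)=[N:9]/C.CC(=O)O[CH:4]=[CH2:6]`

I begin with the groups on the reacting atoms. N2 carries an acetyl group and the formal negative charge. N7, the middle atom, carries a methyl group and the formal positive charge. N9 carries a methyl group as well. On the alkene, C4 carries the acetoxy group and C6 is a bare methylene end. The reaction as drawn is `CC(=O)[N-:2]/[N+:7](C)=[N:9]/C.CC(=O)O[CH:4]=[CH2:6]>>CC(=O)O[C@H:4]1[N:2](C(C)=O)[N:7](C)[N:9](C)[CH2:6]1`. As drawn, from left to right, this step is a 1,3-dipolar cycloaddition of an azimine to an alkene. Two bonds form: N9-C6 and N2-C4. C6-C4 drops to a single bond, and N9-N7 drops to a single bond. The transition state is endo.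

Now my questions. How high is the barrier of this step? How does that number move when I change the kind of energy? How does it move when I keep the geometries and change the level? And where does the step end?

I fix the convention now: the level is ωB97M-V/def2-TZVP//B3LYP-D3(BJ)/def2-SVP in the gas phase and the energies are given in electronic energy, unless something else is named; a barrier is counted from the separated molecules. My starting number is a barrier of 15.8 kcal/mol in electronic energy above the separated molecules at ωB97M-V/def2-TZVP//B3LYP-D3(BJ)/def2-SVP in the gas phase.

I go through the kinds of energy one at a time. Zero-point energy comes next, and with it I have a barrier of 17.9 kcal/mol in electronic energy with zero-point energy above the separated molecules at ωB97M-V/def2-TZVP//B3LYP-D3(BJ)/def2-SVP in the gas phase. Going from electronic energy to electronic energy with zero-point energy at B3LYP-D3(BJ)/def2-SVP in the gas phase raises the barrier, counted from the separated molecules, by 2.2 kcal/mol. Enthalpy is the next kind, and there I write down a barrier of 16.9 kcal/mol in enthalpy above the separated molecules at ωB97M-V/def2-TZVP//B3LYP-D3(BJ)/def2-SVP in the gas phase. Going from electronic energy to enthalpy at B3LYP-D3(BJ)/def2-SVP in the gas phase raises the barrier, counted from the separated molecules, by 1.1 kcal/mol.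

Now free energy. Taken as the difference between the saddle point and the starting molecules, this is the quantity that enters a rate constant. The calculation has a barrier of 32.7 kcal/mol in free energy (harmonic, 1 atm) above the separated molecules at ωB97M-V/def2-TZVP//B3LYP-D3(BJ)/def2-SVP in the gas phase. Going from electronic energy to free energy (harmonic, 1 atm) at B3LYP-D3(BJ)/def2-SVP in the gas phase raises the barrier, counted from the separated molecules, by 16.9 kcal/mol. I turn to the low modes, and the same saddle point carries a barrier of 32.8 kcal/mol in free energy (low modes after Grimme, 1 atm) above the separated molecules at ωB97M-V/def2-TZVP//B3LYP-D3(BJ)/def2-SVP in the gas phase. Going from electronic energy to free energy (low modes after Grimme, 1 atm) at B3LYP-D3(BJ)/def2-SVP in the gas phase raises the barrier, counted from the separated molecules, by 17.0 kcal/mol.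

Then I change the standard state. The harmonic treatment now yields a barrier of 30.8 kcal/mol in free energy (harmonic, 1 M) above the separated molecules at ωB97M-V/def2-TZVP//B3LYP-D3(BJ)/def2-SVP in the gas phase. Going from electronic energy to free energy (harmonic, 1 M) at B3LYP-D3(BJ)/def2-SVP in the gas phase raises the barrier, counted from the separated molecules, by 15.0 kcal/mol. With the low modes after Grimme, I note a barrier of 30.9 kcal/mol in free energy (low modes after Grimme, 1 M) above the separated molecules at ωB97M-V/def2-TZVP//B3LYP-D3(BJ)/def2-SVP in the gas phase. Going from electronic energy to free energy (low modes after Grimme, 1 M) at B3LYP-D3(BJ)/def2-SVP in the gas phase raises the barrier, counted from the separated molecules, by 15.1 kcal/mol.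

Next I hold the geometries still and change the level. Side by side, the barrier in electronic energy above the separated molecules in the gas phase, always with the saddle point and the minima on both sides as optimised at B3LYP-D3(BJ)/def2-SVP, comes to 6.1 kcal/mol at B3LYP-D3(BJ)/def2-SVP, 17.2 kcal/mol at B3LYP/6-31G(d), 6.8 kcal/mol at B3LYP-D3(BJ)/6-31G(d), 5.1 kcal/mol at PBE0-D3(BJ)/def2-SVP and 15.8 kcal/mol at ωB97M-V/def2-TZVP. I take one comparison with the geometry's own level: going from B3LYP-D3(BJ)/def2-SVP to B3LYP/6-31G(d)//B3LYP-D3(BJ)/def2-SVP, in electronic energy in the gas phase, raises the barrier, counted from the separated molecules, by 11.1 kcal/mol. I take a second comparison of the same sort: going from B3LYP-D3(BJ)/def2-SVP to B3LYP-D3(BJ)/6-31G(d)//B3LYP-D3(BJ)/def2-SVP, in electronic energy in the gas phase, moves the barrier, counted from the separated molecules, by 0.7 kcal/mol, which counts as about the same.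

One question remains, and it concerns the end of the path. The step ends with a reaction energy of -31.5 kcal/mol in electronic energy between the minima at the two ends of the path at ωB97M-V/def2-TZVP//B3LYP-D3(BJ)/def2-SVP in the gas phase. The calculation also finds a reaction energy of -26.9 kcal/mol in electronic energy between the minima at the two ends of the path at B3LYP-D3(BJ)/def2-SVP in the gas phase.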